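Which bonds have to be made and which broken, named by their atom labels, in `C/[CH:3]=[CH:1]\N.N[CH:6]=O>>C[CH:3]([C:6](N)=O)[CH2:1]N`? Sorted by what happens to the bonds, this step stands with steps that start from two molecules, from a public data set, recomputed alike, in which likewise a carbon-carbon bond forms, a carbon-hydrogen bond forms, a carbon-hydrogen bond breaks and a carbon-carbon double bond becomes a single bond. The class takes in which changing bonds share an atom and leaves out all else in a structure; in size the members go up to 10 non-hydrogen atoms.

Read the labels and you have your answer: C3-C6 and C1-H6 are the two bonds to make, C6-H6 is the one to break, and C1-C3 drops to a single bond. What are the two molecules you start from? The first, `C/[CH:3]=[CH:1]\N`, is a three-carbon chain with a double bond and an amino group at one end. C1 bears that amino group and one hydrogen, C3 bears a methyl group and one hydrogen, and you find the methyl and amino groups drawn cis across the double bond. Its partner, `N[CH:6]=O`, is formamide: C6 carries an amino group, a doubly bonded oxygen and the hydrogen H6. What ends up on each end of the double bond? H6 goes to C1 and C6 goes to C3, in the same step. At the saddle point C1, C3, C6 and H6 make up a ring of four atoms. And what do you get? The product `C[CH:3]([CH2:1]N)[C:6](N)=O` is an amide: C3 now bears the carbonyl carbon C6 beside its methyl group and its hydrogen, and C1 is now a methylene carbon bearing the amino group.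

Gas phase, electronic energies, barriers from the separated molecules; the geometries come from B3LYP-D3(BJ)/def2-SVP. Between B3LYP/def2-SVP and B3LYP-D3(BJ)/def2-SVP this step's barrier moves by -5.4 kcal/mol: from 66.4 kcal/mol to 61.0 kcal/mol. For that change the class's median is -5.7 kcal/mol over 86 steps computed alike; eight of ten lie between -7.4 kcal/mol and -4.2 kcal/mol; this step lies inside that span. The barrier at B3LYP-D3(BJ)/def2-SVP of a next step computed alike is estimated by its barrier at B3LYP/def2-SVP with the class's median added, give or take 1.7 kcal/mol: it held in eight of ten or more of these steps. With nothing added this step's barriers at B3LYP/def2-SVP and at B3LYP-D3(BJ)/def2-SVP lie 5.4 kcal/mol apart; the sum with the median, 60.7 kcal/mol, is 0.3 kcal/mol off, within the allowance. The 86 steps counted include this step.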